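`Cl/[CH:6]=[CH:2]/[CH:9]=[CH2:1].CC(C)[CH:7]=[O:8]>>CC(C)[C@@H:7]1[C@@H:6](Cl)[CH:2]=[CH:9][CH2:1][O:8]1`

`Cl/[CH:6]=[CH:2]/[CH:9]=[CH2:1].C1CC1[CH:7]=[O:8]>>Cl[C@@H:6]1[CH:2]=[CH:9][CH2:1][O:8][C@H:7]1C1CC1`

The pair shown is made of two reactions of a single class: from left to right as drawn, a hetero-Diels-Alder reaction of a diene with a heterodienophile each time.

Both reactions start from one and the same diene, with a chlorine on its end carbon C6 and double bonds at C6-C2 and C9-C1. Beside it on the left-hand side of each reaction stands an aldehyde, its carbon C7 double-bonded to O8. The right-hand side of each holds one molecule, a six-membered ring made of C7, C6, C2, C9, C1 and O8. Two bonds form, the same two in both members: C6-C7 joins the chlorine-bearing end of the diene to the aldehyde carbon, and C1-O8 joins the other end of the diene to the aldehyde oxygen. C6-C2, C9-C1 and C7-O8 each drops to a single bond, and C2-C9 rises to a double bond. The one group that changes is the substituent on C7: an isopropyl group in the isopropyl member, a cyclopropyl group in the cyclopropyl member. On the left-hand side it sits directly on the aldehyde carbon, an atom whose bonds change. On the right-hand side it sits on the ring carbon C7, an end of the new bond C6-C7, next to both C6 and O8.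

A difference of 1.0 kcal/mol or less is too close to call; above that, the lower reaction energy is the more negative or less positive one; the level B3LYP-D3(BJ)/def2-SVP and electronic energy are common to the four reaction energies; a reaction energy is, for both members, the difference between the separate, relaxed molecules of the two sides, left-hand side subtracted from right-hand side; reactants and products keep their gas-phase structures, and the solvent model is applied to these in a single-point calculation.

The isopropyl member's reaction energy in the gas phase amounts to -26.7 kcal/mol, the cyclopropyl member's to -24.4 kcal/mol; the isopropyl member's reaction energy is the lower of the two, by 2.3 kcal/mol.

In a conductor-like polarizable continuum model of toluene, -25.3 kcal/mol is computed as the reaction energy of the isopropyl member, -22.9 kcal/mol as that of the cyclopropyl member; the two differ by 2.4 kcal/mol, with the isopropyl member the lower.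

The cyclopropyl member's reaction energy less the isopropyl member's equals the energy of an exchange on paper, in which the cyclopropyl member's reaction runs forwards and the isopropyl member's backwards.

The shifts from the gas phase to the conductor-like model of toluene are +1.4 kcal/mol (the isopropyl member) and +1.5 kcal/mol (the cyclopropyl member); with its sign, the difference is +2.3 kcal/mol before and +2.4 kcal/mol after the change, 0.1 kcal/mol apart.

From 470 reactions of this class 479 pairs were formed and counted: by size, reaction energies shift by 1.1 kcal/mol in the median and differences change by 0.3 kcal/mol; eight in ten differences change by no more than 0.7 kcal/mol; a lower member is named in the gas phase in 337 pairs; in the conductor-like model of toluene that member stays lower in 324, gives way in none, and the call is too close in 13; this pair was itself counted.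

If the pair is a new one of this class, carry the difference in the gas phase over unchanged; eight times out of ten the difference in the conductor-like model of toluene lies within 0.7 kcal/mol of that; the lower member stays the lower in 324 of 337 pairs that can be ranked; single reaction energies are shifted at least twice as much, 1.1 kcal/mol against 0.3 kcal/mol in the median; the accuracy of the continuum model is not what these counts test.

For this pair the rule is off by 0.1 kcal/mol, a miss within the 0.7 kcal/mol that covers eight pairs in ten; and the isopropyl member keeps the lower reaction energy from the gas phase to the conductor-like model of toluene.

How often such an estimate holds was counted on some computed cases of the class; for further cases it may hold less often.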